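The bonds of this step change within a ring of six reacting atoms at the saddle point of `C/[CH:9]=[CH:8]/[CH:6]=[CH:3]/c1ccccc1.FC[CH:1]=[O:2]>>C[C@H:9]1[CH:8]=[CH:6][C@@H:3](c2ccccc2)[C@H:1](CF)[O:2]1`: C3, C6, C8 and C9 belong to the chain of `C/[CH:9]=[CH:8]/[CH:6]=[CH:3]/c1ccccc1`, while C1 and O2 are the carbon and oxygen of the aldehyde group of `[O:2]=[CH:1]CF`. This transition state is exo. The step drawn here, read from left to right, is a hetero-Diels-Alder reaction of a diene with a heterodienophile. On the left side, C3 carries the phenyl ring, C9 carries the methyl group and C1 carries the fluoromethyl group. The chain has its double bonds at C3-C6 and C8-C9, joined through the single bond C6-C8, and C1-O2 is the double bond of the aldehyde group. Reading across the arrow, C3-C1 forms between two carbon atoms and C9-O2 forms between carbon and oxygen. C3-C6 and C8-C9 each drop to a single bond, C1-O2 drops to a single bond as well, and C6-C8 rises to a double bond. In the product `C[C@H:9]1[CH:8]=[CH:6][C@@H:3](c2ccccc2)[C@H:1](CF)[O:2]1`, O2 links C1 and C9 inside the new ring, and C6-C8 is the double bond of that ring.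

How high is the barrier to this saddle point, what separates the two sides of the equation, and how far do these numbers differ from level to level? The saddle point and the minima on both sides were optimised at B3LYP-D3(BJ)/def2-SVP, and each further level is a single point on those geometries. The setting, unless another is named: electronic energy, B3LYP-D3(BJ)/def2-SVP, the gas phase, with a barrier measured from the separated molecules. The calculation arrives at a barrier of 17.5 kcal/mol in electronic energy above the separated molecules at B3LYP-D3(BJ)/def2-SVP in the gas phase. For the two sides of the equation it yields a reaction energy of -24.2 kcal/mol in electronic energy between the separate, relaxed molecules of the two sides at B3LYP-D3(BJ)/def2-SVP in the gas phase.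

The first single point keeps the functional and changes the basis set. What does the barrier come to now? The answer is a barrier of 22.4 kcal/mol in electronic energy above the separated molecules at B3LYP-D3(BJ)/def2-TZVP//B3LYP-D3(BJ)/def2-SVP in the gas phase. The two sides of the equation stand at a reaction energy of -16.1 kcal/mol in electronic energy between the separate, relaxed molecules of the two sides at B3LYP-D3(BJ)/def2-TZVP//B3LYP-D3(BJ)/def2-SVP in the gas phase. In electronic energy in the gas phase, the change from B3LYP-D3(BJ)/def2-SVP to B3LYP-D3(BJ)/def2-TZVP//B3LYP-D3(BJ)/def2-SVP raises the barrier, counted from the separated molecules, by 4.9 kcal/mol.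

The second single point keeps the basis set of the optimisation and changes the functional. Here the step has a barrier of 16.1 kcal/mol in electronic energy above the separated molecules at PBE0-D3(BJ)/def2-SVP//B3LYP-D3(BJ)/def2-SVP in the gas phase. The two sides of the equation come out at a reaction energy of -32.2 kcal/mol in electronic energy between the separate, relaxed molecules of the two sides at PBE0-D3(BJ)/def2-SVP//B3LYP-D3(BJ)/def2-SVP in the gas phase. In electronic energy in the gas phase, the change from B3LYP-D3(BJ)/def2-SVP to PBE0-D3(BJ)/def2-SVP//B3LYP-D3(BJ)/def2-SVP lowers the barrier, counted from the separated molecules, by 1.4 kcal/mol.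

The third single point brings a different functional and a different basis set at once. With both changed, the step has a barrier of 23.5 kcal/mol in electronic energy above the separated molecules at ωB97X-D/6-311+G(d,p)//B3LYP-D3(BJ)/def2-SVP in the gas phase. Its two sides stand at a reaction energy of -25.4 kcal/mol in electronic energy between the separate, relaxed molecules of the two sides at ωB97X-D/6-311+G(d,p)//B3LYP-D3(BJ)/def2-SVP in the gas phase. In electronic energy in the gas phase, the change from B3LYP-D3(BJ)/def2-SVP to ωB97X-D/6-311+G(d,p)//B3LYP-D3(BJ)/def2-SVP raises the barrier, counted from the separated molecules, by 6.0 kcal/mol.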